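Both paths start from the same two molecules: `CS(=O)(=O)[N:4]=[N+:8]=[N-:9]` and `CN(C)C(=O)[CH:1]=[CH2:7]`. Read the labels carefully, as everything in these notes hangs on them. In the first molecule a chain of three nitrogens runs from N4, which carries the methylsulfonyl group, through N8 in the middle to N9 at the bare end. In the second, C1 carries the dimethylamide group and C7 is the methylene end of the double bond. Whichever way the pair meets, each end of the nitrogen chain takes one end of the double bond, and a five-membered ring comes out, made of N4, N8, N9, C1 and C7. In both products C1-C7 drops to a single bond, and N4-N8 drops to a single bond as well. The methylsulfonyl group stays on N4 and the dimethylamide group stays on C1.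

Now the fork. One way is drawn as `CS(=O)(=O)[N:4]=[N+:8]=[N-:9].CN(C)C(=O)[CH:1]=[CH2:7]>>CN(C)C(=O)[C@@H:1]1[N:9]=[N:8][N:4](S(C)(=O)=O)[CH2:7]1`. Here the new bonds are N4-C7 and N9-C1, and the carbon with the dimethylamide group ends up on the bare nitrogen: this is the substituted carbon at terminal nitrogen path. The other way is `CS(=O)(=O)[N:4]=[N+:8]=[N-:9].CN(C)C(=O)[CH:1]=[CH2:7]>>CN(C)C(=O)[C@H:1]1[N:4](S(C)(=O)=O)[N:8]=[N:9][CH2:7]1`. The pairing swaps, N4-C1 and N9-C7 form, and the two substituted ring atoms end up side by side: this is the substituted carbon at substituted nitrogen path. The products, `CN(C)C(=O)[C@H]1CN(S(C)(=O)=O)N=N1` and `CN(C)C(=O)[C@@H]1CN=NN1S(C)(=O)=O`, have the same atoms joined in a different order.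

Open questions for these notes. How far has each new bond come at each transition state? How high is each barrier? What is the gap between the two? What separates the two transition states?

Shape comes before any of that. In each transition state the reacting atoms form a ring of five atoms, and each is s-cis: the oxygen of the non-reacting carbonyl group on C1 lies on the same side of its bond to C1 as the double bond C1-C7.

On to the new bonds. By bond order is meant the Wiberg bond order in the IAO basis, at B3LYP-D3(BJ)/def2-SVP. N4-C7 has covered 40% of the way to its product bond order at the transition state of the substituted carbon at terminal nitrogen path, and N9-C1 has covered 32% of the way to its product bond order. Now the swapped pairing: N4-C1 has covered 31% of the way to its product bond order at the transition state of the substituted carbon at substituted nitrogen path, and N9-C7 has covered 43% of the way to its product bond order.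

Next, the heights of these two saddle points. Energies are given in electronic energy at ωB97M-V/def2-TZVP//B3LYP-D3(BJ)/def2-SVP in the gas phase and a barrier is counted from the separated molecules, unless something else is named. Side by side, the barrier in electronic energy above the separated molecules at ωB97M-V/def2-TZVP//B3LYP-D3(BJ)/def2-SVP in the gas phase on the substituted carbon at terminal nitrogen path, 13.3 kcal/mol, and that on the substituted carbon at substituted nitrogen path, 12.7 kcal/mol, are about the same.

What is the gap between them? The barrier in electronic energy above the separated molecules at ωB97M-V/def2-TZVP//B3LYP-D3(BJ)/def2-SVP in the gas phase of the substituted carbon at substituted nitrogen path and that of the substituted carbon at terminal nitrogen path lie 0.6 kcal/mol apart, which counts as about the same. The substituted carbon at substituted nitrogen path and the substituted carbon at terminal nitrogen path lie too close to name a winner.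

What separates the two transition states, then? Start with the overall amount of bond making: the mean share of their change in bond order that the two forming bonds have made at the transition state of the substituted carbon at terminal nitrogen path, 36%, and that at the transition state of the substituted carbon at substituted nitrogen path, 37%, are about the same. What about the balance between the two new bonds in each? The synchronicity at the transition state of the substituted carbon at terminal nitrogen path, 0.90, is larger than that at the transition state of the substituted carbon at substituted nitrogen path, 0.83. And where along the way do the saddle points sit? The transition state is early in both paths.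

Then the two rings at the end of the road. The first ring comes with a reaction energy on the substituted carbon at terminal nitrogen path of -31.5 kcal/mol in electronic energy between the separate, relaxed molecules of the two sides at ωB97M-V/def2-TZVP//B3LYP-D3(BJ)/def2-SVP in the gas phase. The second comes with a reaction energy on the substituted carbon at substituted nitrogen path of -32.5 kcal/mol in electronic energy between the separate, relaxed molecules of the two sides at ωB97M-V/def2-TZVP//B3LYP-D3(BJ)/def2-SVP in the gas phase.

One last line to keep beside the barriers from above: the barrier in electronic energy above the separated molecules at B3LYP-D3(BJ)/def2-SVP in the gas phase on the substituted carbon at terminal nitrogen path, 5.7 kcal/mol, is higher than that on the substituted carbon at substituted nitrogen path, 3.8 kcal/mol.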